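I write the step down: `NCCCC[N:3]1Cc2c(C)c(ccc2[C@H](c2ccccc2)C1)C.c1cc([CH2:8][Br:5])ccc1F>>Cc1ccc2c(c1C)C[N@+:3](CCCCN)([CH2:8]c1ccc(F)cc1)C[C@H]2c1ccccc1.[Br-:5]`. Two bonds change. N3-C8 forms and C8-Br5 breaks. In kind, the step is an SN2 attack on an alkyl halide by a tertiary amine.

What sits on these atoms? The substrate has a six-membered ring fused to a benzene ring. That benzene ring bears two methyl groups, and the six-membered ring bears a phenyl group. N3 is the nitrogen of that ring and carries three carbons. One of them opens a four-carbon chain that carries a primary amine on its far carbon. C8 is a methylene carbon between Br5 and a benzene ring, and fluorine stands para to C8 on that ring. In the product N3 carries four carbons and a positive formal charge, and Br5 is bromide.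

I set the pictures side by side. The fluorobenzyl bromide has C8-Br5 at 1.97 Å at the reactant end of the path. The product has N3-C8 of length 1.54 Å in the path's last minimum. So what lies between them? How long are the two bonds at the saddle point, and how straight is the line through N3, C8 and Br5? The computed structure shows lengths of 2.00 Å for N3-C8 and 2.64 Å for C8-Br5 at the saddle, with N3-C8-Br5 at 156° in the transition state.

Now the electrons. Here, GFN2-xTB supplied charges and Wiberg bond orders. What does each bond have at the transition state? I read N3-C8 with a bond order of 0.37 at the saddle point and C8-Br5 with a bond order of 0.41. Which partner gives charge, and which receives it? The substrate has given up charge at the transition state, and the fluorobenzyl bromide has taken up charge at the transition state.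

One question remains: how high is this step? Behind both geometries and energies stands a neural network potential, OrbMol v2. For the energy, barriers count from the two partners' complex, in gas-phase electronic energy, if nothing else is said. The calculation gives this step a 26.8 kcal/mol barrier. The path was followed from one initial conformer. The potential approximates ωB97M-V in def2-TZVPD.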